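The first thought on seeing `[N-:2]=[N+:3]=[O:9].C[C:4](C)=[CH:5]C1CCC1>>C[C:4]1(C)[O:9][N:3]=[N:2][C@H:5]1C1CCC1` would be that the terminal nitrogen should seek one alkene carbon and the oxygen the other. As drawn, from left to right, this step is a 1,3-dipolar cycloaddition of nitrous oxide to an alkene. Partner A is `[N-:2]=[N+:3]=[O:9]`, which bears N2, N3 and O9, and partner B is `C[C:4](C)=[CH:5]C1CCC1`, which bears C4 and C5. In the three-atom chain N3 stands between N2 and O9. C4 carries two methyl groups, and C5 carries one hydrogen and the cyclobutyl ring. Two bonds form, O9-C4 and N2-C5, and they close a five-membered ring made of O9, N3, N2, C5 and C4. In the same step C4-C5 drops to a single bond, and O9-N3 drops to a single bond.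

The forecaster reasoned that the filled pi orbital of the alkene should feed the low-lying empty orbital of partner A. It reasoned that the two methyl groups would push electron density onto C5, so that C5 should be the nucleophilic end and should bond to N2. O9 would then close onto C4, the more substituted and more cation-like carbon. The forecaster judged O9 to be the weaker end of the chain. It expected O9-C4 to lag at the transition state, and it expected N2-C5 to be the shorter contact there. The forecaster assumed a reaction that releases energy, so it reasoned that the transition state should not be late. The forecaster pictured one new bond partly formed and the other just begun, and it concluded that the transition state would be central. Partner A should be a reluctant reaction partner for any alkene, and the methyl groups should ease the climb, the forecaster argued, and from these two thoughts it estimated a barrier.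

The path runs in one stage. At the saddle point the optimised structure has an N2-C5 distance of 2.03 Å at the transition state, set against an N2-C5 distance of 1.48 Å at the product end of the path. The blind forecast of 2.05 Å for N2-C5 at the transition state turned out 0.02 Å too long, which counts as a hit. Turning to the oxygen end of the chain, the same structure has an O9-C4 distance of 2.15 Å, set against an O9-C4 distance of 1.46 Å at the product end of the path. The blind forecast of 2.45 Å for O9-C4 at the transition state turned out 0.30 Å too long.

Distances alone leave open how far the electrons have moved. The bond orders are of Wiberg's kind, in the IAO basis, at B3LYP-D3(BJ)/def2-SVP. The new contacts carry an N2-C5 bond order of 0.43 at the transition state and an O9-C4 bond order of 0.28. The bonds already present in the partners carry a C4-C5 bond order of 1.43, an O9-N3 bond order of 1.39 and an N2-N3 bond order of 2.08. In terms of progress, N2-C5 stands at 44% of its change in bond order, and O9-C4 stands at 32% of its change in bond order. On this measure the two forming bonds have made 38% of their change in bond order on average, and the calculation adds a synchronicity of 0.84 at the transition state. The blind forecast that the transition state would be central does not hold: the transition state is early.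

The energies come next. Unless something else is named, an energy here is an electronic energy at B3LYP-D3(BJ)/def2-TZVP on geometries from B3LYP-D3(BJ)/def2-SVP in the gas phase and a barrier is counted from the separated molecules. The step as a whole has a -5.8 kcal/mol reaction energy between the separate, relaxed molecules of the two sides, in electronic energy at B3LYP-D3(BJ)/def2-TZVP//B3LYP-D3(BJ)/def2-SVP in the gas phase. Among the frontier orbitals of the separated partners, the gap from the HOMO of partner B to the LUMO of partner A at B3LYP-D3(BJ)/def2-SVP, 5.8 eV, is smaller than the gap from the HOMO of partner A to the LUMO of partner B at B3LYP-D3(BJ)/def2-SVP, 9.9 eV. The energy of the saddle point can be divided between the two partners and the contact between them. The electronic distortion energy of partner B at B3LYP-D3(BJ)/def2-SVP in the gas phase, 9.9 kcal/mol, is smaller than that of partner A, 34.3 kcal/mol. In that division, the 34.3 kcal/mol of electronic energy to distort partner A, the 9.9 kcal/mol of electronic energy to distort partner B and the electronic interaction energy of -22.6 kcal/mol between them add up to the barrier of 21.6 kcal/mol in electronic energy above the separated molecules at B3LYP-D3(BJ)/def2-SVP in the gas phase. For the step at the convention named above, the calculation arrives at a barrier that comes to 25.2 kcal/mol above the separated molecules, in electronic energy at B3LYP-D3(BJ)/def2-TZVP//B3LYP-D3(BJ)/def2-SVP in the gas phase. The blind forecast of 22.0 kcal/mol for the barrier in electronic energy above the separated molecules at B3LYP-D3(BJ)/def2-TZVP//B3LYP-D3(BJ)/def2-SVP in the gas phase turned out 3.2 kcal/mol too low. On the same geometries the more reliable ωB97M-V/def2-TZVP gives this step a barrier of 27.1 kcal/mol and a reaction energy of -15.5 kcal/mol.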